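The dimethoxymethyl member is drawn as `[F:5][C:6][F:1].COC(OC)[C:4]#[C:9]c1ccccc1>>COC(OC)[C:4]1=[C:9](c2ccccc2)[C:6]1([F:5])[F:1]`, and the 4-nitrophenyl member as `[F:5][C:6][F:1].O=[N+]([O-])c1ccc([C:4]#[C:9]c2ccccc2)cc1>>O=[N+]([O-])c1ccc([C:4]2=[C:9](c3ccccc3)[C:6]2([F:5])[F:1])cc1`. The two reactions shown share their class: either one, taken from left to right as drawn, is an addition of a singlet carbene to an alkyne (a cyclopropene forms).

Both reactions start from the same carbene, whose carbon C6 carries F5 and F1, and from an alkyne with a phenyl ring on C9. The left-hand side of each reaction holds these two separate molecules, and the right-hand side holds one molecule. In the dimethoxymethyl member and the 4-nitrophenyl member alike, the bonds C6-C4 and C6-C9 form, and C4-C9, drawn triple on the left-hand side, is drawn double on the right-hand side. No bond between these atoms is gone. Each product holds a three-membered ring of carbon atoms, and the ring carbon outside the double bond carries both fluorine atoms. The one group that is changed is the group on C4, an atom whose bonds change. In the dimethoxymethyl member this group is a carbon bearing one hydrogen and two methoxy groups, and that carbon is bonded directly to C4 on both sides of the reaction. In the 4-nitrophenyl member it is a benzene ring, bonded directly to C4 through one ring carbon on both sides of the reaction. Its nitro group stands on the ring carbon opposite that attachment.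

Either member's reaction energy is a difference between the separate, relaxed molecules of the two sides: right-hand side less left-hand side; the same structures, those optimised in the gas phase, are used in both media; reaction energies are ranked with their signs, the more negative being the lower, and not ranked at 1.0 kcal/mol or less apart; the four reaction energies are electronic energies, computed at B3LYP-D3(BJ)/def2-SVP. In the gas phase the dimethoxymethyl member shows a reaction energy of -61.5 kcal/mol, the 4-nitrophenyl member one of -56.6 kcal/mol; the difference comes to 4.9 kcal/mol, and the lower value belongs to the dimethoxymethyl member. The dimethoxymethyl member has a reaction energy of -60.9 kcal/mol in a conductor-like polarizable continuum model of toluene, the 4-nitrophenyl member one of -56.9 kcal/mol: a difference of 4.0 kcal/mol, and the dimethoxymethyl member lies lower. The difference, the 4-nitrophenyl member's reaction energy less the dimethoxymethyl member's, is what a formal exchange would cost or give: the 4-nitrophenyl member's reaction forwards together with the dimethoxymethyl member's backwards. From the gas phase to the conductor-like model of toluene, +0.6 kcal/mol is the shift of the dimethoxymethyl member's reaction energy and -0.3 kcal/mol that of the 4-nitrophenyl member's; the difference was +4.9 kcal/mol and becomes +4.0 kcal/mol: a change of 0.9 kcal/mol. In this class, where 249 pairs of 147 reactions are counted, this change of medium shifts a reaction energy by 0.3 kcal/mol and the difference within a pair by 0.2 kcal/mol, median sizes; in eight pairs out of ten the difference changes by at most 0.4 kcal/mol; of 101 pairs with a lower member in the gas phase, that member is still the lower in the conductor-like model of toluene in 82, the other one in none, and the call is too close in 19; the pairs counted for the class include this pair. For one more pair from the class, estimate the difference in the conductor-like model of toluene by the one in the gas phase; eight times out of ten the two lie within 0.4 kcal/mol; in 82 of the 101 ranked pairs the lower member stays the same; single reaction energies are shifted more, but less than twice as much: 0.3 kcal/mol against 0.2 kcal/mol in the median; agreement between the two settings is counted; the accuracy of the continuum model is a separate matter. The rule, applied to this pair, misses by 0.9 kcal/mol, outside the 0.4 kcal/mol allowed; and the dimethoxymethyl member keeps the lower reaction energy from the gas phase to the conductor-like model of toluene.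

How often such an estimate holds was counted on some computed cases of the class; for further cases it may hold less often.

With the geometries unchanged, a better level, ωB97M-V/def2-TZVP, gives gas-phase reaction energies of -54.2 kcal/mol for the dimethoxymethyl member and -50.9 kcal/mol for the 4-nitrophenyl member.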